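`N#Cc1ccc(-c2ccc(-[c:2]3[n:5][s:6][c:9](=O)[o:4]3)cc2)cc1`

The reactant has a five-membered ring. Its ring atoms are C2, N5, S6, C9 and O4. C2 carries the biphenyl unit, whose outer ring bears a cyano group. N5 stands between C2 and S6. C9 carries the exocyclic carbonyl oxygen and is bonded to both S6 and O4. The step as drawn is `N#Cc1ccc(-c2ccc(-[c:2]3[n:5][s:6][c:9](=O)[o:4]3)cc2)cc1>>N#Cc1ccc(-c2ccc([C:2]#[N+:5][S-:6])cc2)cc1.O=[C:9]=[O:4]`.

The step drawn here, read from left to right, is a loss of carbon dioxide from a 1,3,4-oxathiazol-2-one to a nitrile sulfide.

Two bonds break, C2-O4 and S6-C9, and no bond forms. In the drawn products, C2 and N5 share a triple bond, and C9 and O4 are a double bond of carbon dioxide.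

From the structures one would expect the carbonyl at C9 to drive the step, with C9 gaining the second carbon-oxygen double bond of carbon dioxide. The forecaster reasoned that S6-C9 would be the weakest bond in the ring, with a large soft sulfur poorly matched to the small carbonyl carbon. It expected S6-C9 to change first and C2-O4 to lag. The forecaster pictured a single cyclic transition state and no intermediate between the two cleavages. The forecaster argued that a high-energy dipole plus a small molecule would lie above the ring compound in energy, and it expected a central transition state with both bonds stretched. The forecaster also guessed a height for the barrier from the structures alone.

Now to the calculation, and to two conventions for all that comes. Energies are given in electronic energy at B3LYP-D3(BJ)/def2-SVP in the gas phase, unless something else is named, and a barrier is counted from the minimum at the reactant end of the path. The bond orders are of Wiberg's kind, in the IAO basis.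

Take the ring bonds C2-O4 and S6-C9. At 2% of the stretch of the path in which the bonds change the electronic energy at B3LYP-D3(BJ)/def2-SVP in the gas phase is 6.1 kcal/mol above the minimum at the reactant end of the path, with C2-O4 at 1.45 Å (bond order 0.96), S6-C9 at 1.85 Å (0.97).

Do these two bonds change together or one after the other? The blind forecast that S6-C9 would change before C2-O4 along the path does not hold: along the path C2-O4 changes before S6-C9. Each of them has its own mark on the path. C2-O4 reaches half of its change at 33% of the stretch of the path in which the bonds change, and S6-C9 reaches half of its change at 48% of that stretch.

Now the shape of the path. The blind forecast that the path would run in one stage holds: along the path the bonds change in one stage.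

Where does the transition state lie? The transition state lies at 49% of the stretch of the path in which the bonds change. The blind forecast that the transition state would be central does not hold: judged by how far the bond changes have come, the transition state is late.

How high is the climb? It comes out as a barrier of 34.2 kcal/mol in electronic energy above the minimum at the reactant end of the path at B3LYP-D3(BJ)/def2-SVP in the gas phase. Beside it stands a barrier of 42.1 kcal/mol in electronic energy above the minimum at the reactant end of the path at ωB97M-V/def2-TZVP//B3LYP-D3(BJ)/def2-SVP in the gas phase. The blind forecast of 32.0 kcal/mol for the barrier in electronic energy above the minimum at the reactant end of the path at B3LYP-D3(BJ)/def2-SVP in the gas phase was 2.2 kcal/mol too low.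

Back to C2-O4 and S6-C9, this time at the saddle point. At 49% of the stretch of the path in which the bonds change the electronic energy at B3LYP-D3(BJ)/def2-SVP in the gas phase is 34.2 kcal/mol above the minimum at the reactant end of the path, with C2-O4 at 2.04 Å (bond order 0.27), S6-C9 at 2.21 Å (0.51).

At 49% of that stretch the path is not yet at its end: the energy there lies 25.6 kcal/mol above the minimum at the product end of the path. The calculation gives a reaction energy in electronic energy between the minima at the two ends of the path at B3LYP-D3(BJ)/def2-SVP in the gas phase that comes to 8.6 kcal/mol. On the same geometries the more reliable ωB97M-V/def2-TZVP gives this step a reaction energy of +17.8 kcal/mol.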